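`c1ccc(S/[CH:8]=[CH:7]/[CH:9]=[CH2:3])cc1.C[C:2]#[C:5]C#N`

Six atoms, C3, C9, C7, C8, C2 and C5, make up the ring in which the bonds change in this step: `c1ccc(S/[CH:8]=[CH:7]/[CH:9]=[CH2:3])cc1.C[C:2]#[C:5]C#N>>C[C:2]1=[C:5](C#N)[CH2:3][CH:9]=[CH:7][C@H:8]1Sc1ccccc1`. The step drawn here, read from left to right, is a Diels-Alder reaction with an alkyne as the dienophile.

On the left stand two molecules. In the first, a chain of four carbons runs from the methylene end C3 through C9 and C7 to C8, and C8 carries a sulfur atom with its phenyl ring. In the second, C2 bears a methyl group, C5 bears the cyano group, and these two carbons share a triple bond. Two bonds form, C3-C5 and C8-C2, and they close a six-membered ring. C3-C9 drops to a single bond, C7-C8 drops to a single bond, and C9-C7 rises to a double bond. The triple bond C5-C2 ends as a double bond in the product.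

How high is the barrier on the way to that ring? And one saddle point can be quoted in several kinds of energy and at several levels of theory: what number stands in each case?

In what comes, unless something else is named, barriers are counted from the separated molecules and given in electronic energy, in the gas phase, at ωB97M-V/def2-TZVP//B3LYP-D3(BJ)/def2-SVP. For this saddle point the calculation finds a 23.5 kcal/mol barrier above the separated molecules, in electronic energy at ωB97M-V/def2-TZVP//B3LYP-D3(BJ)/def2-SVP in the gas phase.

Take the kinds of energy one at a time, on the same structures. With zero-point energy included, the step has a 24.8 kcal/mol barrier above the separated molecules, in electronic energy with zero-point energy at ωB97M-V/def2-TZVP//B3LYP-D3(BJ)/def2-SVP in the gas phase. Enthalpy brings a 24.2 kcal/mol barrier above the separated molecules, in enthalpy at ωB97M-V/def2-TZVP//B3LYP-D3(BJ)/def2-SVP in the gas phase. Free energy comes next, and its harmonic form gives a 37.2 kcal/mol barrier above the separated molecules, in free energy (harmonic, 1 atm) at ωB97M-V/def2-TZVP//B3LYP-D3(BJ)/def2-SVP in the gas phase. The treatment of the low modes enters with a 37.8 kcal/mol barrier above the separated molecules, in free energy (low modes after Grimme, 1 atm) at ωB97M-V/def2-TZVP//B3LYP-D3(BJ)/def2-SVP in the gas phase.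

For dissolved species, the standard state of a free energy is a fixed reference concentration, the same for every species, at which the free energy is stated, in place of a reference pressure. On that basis the harmonic form gives a 35.3 kcal/mol barrier above the separated molecules, in free energy (harmonic, 1 M) at ωB97M-V/def2-TZVP//B3LYP-D3(BJ)/def2-SVP in the gas phase. The low-mode treatment then gives a 35.9 kcal/mol barrier above the separated molecules, in free energy (low modes after Grimme, 1 M) at ωB97M-V/def2-TZVP//B3LYP-D3(BJ)/def2-SVP in the gas phase.

The geometries can also stay fixed while the level of theory changes. Level after level on the same structures (the saddle point and the minima on both sides, from B3LYP-D3(BJ)/def2-SVP), the barrier in electronic energy above the separated molecules in the gas phase reads 17.3 kcal/mol at B3LYP-D3(BJ)/def2-SVP, 15.9 kcal/mol at PBE0-D3(BJ)/def2-SVP, 18.1 kcal/mol at PBE0-D3(BJ)/def2-TZVP, 23.7 kcal/mol at ωB97X-D/6-311+G(d,p) and 23.5 kcal/mol at ωB97M-V/def2-TZVP. How far does each level stand from the one that produced the geometries? With B3LYP-D3(BJ)/def2-SVP as the reference, PBE0-D3(BJ)/def2-SVP//B3LYP-D3(BJ)/def2-SVP gives a barrier, counted from the separated molecules, that is 1.4 kcal/mol lower, in electronic energy in the gas phase. Next, with B3LYP-D3(BJ)/def2-SVP as the reference, PBE0-D3(BJ)/def2-TZVP//B3LYP-D3(BJ)/def2-SVP moves the barrier, counted from the separated molecules, by no more than 0.8 kcal/mol, in electronic energy in the gas phase: the two values count as about the same. Finally, with B3LYP-D3(BJ)/def2-SVP as the reference, ωB97X-D/6-311+G(d,p)//B3LYP-D3(BJ)/def2-SVP gives a barrier, counted from the separated molecules, that is 6.4 kcal/mol higher, in electronic energy in the gas phase.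

What remains is where the step leads. The path closes with a reaction energy that comes to -62.1 kcal/mol between the minima at the two ends of the path, in electronic energy at B3LYP-D3(BJ)/def2-SVP in the gas phase. The calculation also finds a reaction energy that comes to -63.5 kcal/mol between the minima at the two ends of the path, in electronic energy at ωB97M-V/def2-TZVP//B3LYP-D3(BJ)/def2-SVP in the gas phase.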